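`C[Si](C)(C)/[CH:5]=[CH:6]\[CH2:7][O:9][C:3]#[N:2]`

Six atoms make up the ring in which the bonds change, N2, C3, O9, C7, C6 and C5, all labelled in the reaction as drawn: `C[Si](C)(C)/[CH:5]=[CH:6]\[CH2:7][O:9][C:3]#[N:2]>>C[Si](C)(C)[C@@H:5]([CH:6]=[CH2:7])[N:2]=[C:3]=[O:9]`. The reactant is an open chain. A trimethylsilyl group and one hydrogen sit on the alkene carbon C5. Its neighbour C6 carries one hydrogen and the methylene carbon C7, and the silyl group and C7 stand cis across the C6-C5 double bond. C7 is bonded to O9, and O9 bears the cyano group, whose carbon C3 is triply bonded to the terminal nitrogen N2. In the rearrangement, N2-C5 forms, joining the cyano nitrogen to the silyl-bearing carbon, while O9-C7 breaks and parts the oxygen from the methylene carbon. Along the three carbons, C6-C5 drops to a single bond and C7-C6 rises to a double bond. In the cyanate part, N2-C3 goes from a triple to a double bond and C3-O9 rises to a double bond. The product is an isocyanate: C5 now bears N2 and is a stereocentre as drawn, O9 is the terminal atom on C3, and C7 is the methylene end of a vinyl group. Of this reaction's class 47 reactions are computed by us and summarised on a card (the numbers of one class's reactions, counted together); each is, as drawn, a [3,3]-sigmatropic rearrangement of an allylic cyanate or thiocyanate to an isocyanate or isothiocyanate; without exception they start from an allyl cyanate. The card's members are told apart by the (Z) group on the end carbon of the allyl part of the cyanate; no other drawn feature differs among them. Measured from the minimum at the reactant end of the path, every barrier here is an electronic energy at ωB97M-V/def2-TZVP//B3LYP-D3(BJ)/def2-SVP in the gas phase. The card's barriers have a median of 18.9 kcal/mol; eight of ten lie between 13.8 kcal/mol and 21.0 kcal/mol. With each member left out in turn, the median of the others misses its barrier by 1.7 kcal/mol on the mean and comes within two kcal/mol for 70% of them. Made without this reaction, the estimate is 19.0 kcal/mol. 18.3 kcal/mol is the barrier from this reaction's own calculation. Against the card's middle eight tenths this barrier lies inside the span. The estimate stands 0.7 kcal/mol too high, which is smaller than the 1.7 kcal/mol that the card errs by on the mean. At the saddle point, N2-C5 measures 2.42 Å to 2.66 Å in eight of ten of the card's reactions, 2.52 Å by the card's estimate and 2.50 Å in the calculation; O9-C7 measures 2.02 Å to 2.08 Å in eight of ten of the card's reactions, 2.04 Å by the card's estimate and 2.02 Å in the calculation.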